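Reading this as a synthetic chemist, I start with the reactant, `C[C-:8]([CH:6]=[CH2:9])[N+:4](CC#N)=[CH2:3]`. C8 bears the formal negative charge and carries a methyl group and a vinyl group made of C6 and C9. N4 bears the formal positive charge, holds a cyanomethyl group and is double-bonded to the methylene end C3. The vinyl group likewise finishes in a methylene end, C9, and neither of these two end carbons carries a substituent. The product is `C[C:8]1=[CH:6][CH2:9][CH2:3][N:4]1CC#N`, with a five-membered ring made of C8, C6, C9, C3 and N4.

As drawn, from left to right, this step is a 1,5-electrocyclisation of a C-vinyl azomethine ylide.

The new bond on the drawing is C3-C9, which closes the ring. In the drawn structures, N4-C3 drops to a single bond, C8-C6 rises to a double bond and C6-C9 drops to a single bond. Throughout this walk-through, charges are IAO charges and bond orders are Wiberg bond orders in the IAO basis, at B3LYP-D3(BJ)/def2-SVP.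

That leaves some plain questions. How close are the two methylene ends at the transition state? How much of the new bond is there at that point, and how far have its neighbours shifted? Does charge move at either end?

The optimised structure has C3-C9 at 2.51 Å at the transition state, and the closed ring has C3-C9 at 1.54 Å at the product end of the path. For the new bond, C3-C9 stands at 27% of its change in bond order at the transition state. The structure at the saddle point also shows C3-C9 with a bond order of 0.41, alongside N4-C3 with a bond order of 1.27. Further round the forming ring, the calculation has C8-C6 with a bond order of 1.44 and C6-C9 with a bond order of 1.50. This is an early transition state, and the path runs in one stage.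

Now the two methylene ends. The end on nitrogen has C3 with a charge of -0.34 e at the reactant end of the path and C3 with a charge of -0.29 e at the transition state. The vinyl end has C9 with a charge of -0.35 e at the reactant end of the path and C9 with a charge of -0.33 e at the transition state.

How high is the climb, and where does the step end? For the energies, the setting, unless another is named: electronic energy, ωB97M-V/def2-TZVP//B3LYP-D3(BJ)/def2-SVP, the gas phase, with a barrier measured from the reactant at its lowest located minimum. The calculation finds a 7.5 kcal/mol barrier in electronic energy above the reactant at its lowest located minimum at ωB97M-V/def2-TZVP//B3LYP-D3(BJ)/def2-SVP in the gas phase. The step ends with a -53.7 kcal/mol reaction energy in electronic energy between the reactant and the product, each at its lowest located minimum at ωB97M-V/def2-TZVP//B3LYP-D3(BJ)/def2-SVP in the gas phase.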